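The ring of atoms in which the bonds change is drawn in `C/[N:2]=[N+:9](\C)[N-:3]C(=O)C(F)(F)F.c1ccc([C:4]#[CH:6])nc1>>C[N:2]1[N:9](C)[N:3](C(=O)C(F)(F)F)[C:4](c2ccccn2)=[CH:6]1`: five atoms, of which N2, N9 and N3 come from a chain of nitrogens and C4 and C6 from an alkyne. The nitrogen chain is open and three atoms long. N2 carries a methyl group and is drawn doubly bonded to the central N9, which carries a second methyl group and a formal positive charge. N3, at the other end of the chain, carries the formal negative charge and is bonded to the carbonyl carbon of a trifluoroacetyl group. The partner is a pyridine ring with a terminal alkyne on the ring carbon next to the ring nitrogen: C4 is the alkyne carbon attached to that ring carbon, and C6 is the alkyne carbon that bears a hydrogen. Two bonds form. The end nitrogen N2 joins the terminal carbon C6 in the new bond N2-C6, and N3 joins the pyridine-bearing carbon C4 in the new bond N3-C4. N2-N9 drops to a single bond, and the triple bond C6-C4 drops to a double bond. The new ring of five atoms carries no formal charges as drawn, and its one double bond lies between C4 and C6.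

47 reactions that we have computed ourselves make up a card (the numbers of one class's reactions, counted together) of this reaction's class: each is, as drawn, a 1,3-dipolar cycloaddition of an azimine to an alkyne; all of them pair an azimine that bears methyl groups on its middle nitrogen and one end nitrogen and a group on the other, with a terminal alkyne; for each the path counted is the one that bonds the substituted carbon of the alkyne to the end nitrogen of the dipole that bears no methyl group; their size: 15 to 19 non-hydrogen atoms in all. Measured from the separated molecules, every barrier here is an electronic energy at ωB97M-V/def2-TZVP//B3LYP-D3(BJ)/def2-SVP in the gas phase. The card's barriers: median 15.1 kcal/mol; eight in ten from 11.3 kcal/mol to 17.7 kcal/mol. The card checks itself: one member is left out and estimated by the median of the rest, and so each in turn; the mean miss is 2.4 kcal/mol, and for 51% of the members the estimate comes within two kcal/mol. This reaction's own estimate, made without it, is 15.2 kcal/mol. Computed, this reaction's barrier comes to 10.7 kcal/mol. Held against the range that eight in ten of the card's barriers fill, this barrier lies under its lower end. The estimate missed by 4.5 kcal/mol, too high; that is larger than the card's mean error of 2.4 kcal/mol. At the saddle point, the card has N2-C6 between 1.96 Å and 2.06 Å in eight of ten reactions and estimates 2.02 Å; calculated: 1.98 Å; the card has N3-C4 between 2.24 Å and 2.46 Å in eight of ten reactions and estimates 2.33 Å; calculated: 2.35 Å. Which of the two forming bonds is the longer, the estimate has right: N3-C4.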